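In `C[CH:2](O)/[N:8]=[CH:4]\[CH2:6]C`, C2 carries a methyl group, a hydroxyl group and the hydrogen H2, and it is bonded to N8. N8 is double-bonded to C4, which carries one hydrogen and C6, the methylene carbon of an ethyl group. So H2 and the ethyl group stand on the two neighbours of N8.

The step as drawn is `C[CH:2](O)/[N:8]=[CH:4]\[CH2:6]C>>C[C:2](O)=[N+:8]=[CH-:4].C[CH3:6]`. Two bonds break, C2-H2 and C6-C4, and C6-H2 forms, which sends the ethyl group off with H2 as `CC`. C2-N8 rises to a double bond, and what remains is `[CH-:4]=[N+:8]=[C:2](C)O`, with a positive formal charge on N8 and a negative one on C4.

The saddle point of this step and the minima on both sides were optimised at B3LYP-D3(BJ)/def2-SVP in the gas phase; B3LYP/def2-SVP and M06-2X/def2-TZVP are single points on those geometries. How high is the barrier at each, and how far apart do the numbers lie? What follows is electronic energy at B3LYP-D3(BJ)/def2-SVP in the gas phase wherever nothing else is named, with each barrier counted from the minimum at the reactant end of the path.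

Take the single point that keeps the basis set first. What does B3LYP/def2-SVP do to the barrier? In electronic energy in the gas phase, the change from B3LYP-D3(BJ)/def2-SVP to B3LYP/def2-SVP//B3LYP-D3(BJ)/def2-SVP moves the barrier, counted from the minimum at the reactant end of the path, by 0.1 kcal/mol, which counts as about the same.

The other single point has a different functional and a different basis set. What does M06-2X/def2-TZVP do to the barrier? In electronic energy in the gas phase, the change from B3LYP-D3(BJ)/def2-SVP to M06-2X/def2-TZVP//B3LYP-D3(BJ)/def2-SVP raises the barrier, counted from the minimum at the reactant end of the path, by 8.2 kcal/mol.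

With the shifts settled, what are the barriers themselves? The passage through the saddle point takes a barrier of 87.8 kcal/mol in electronic energy above the minimum at the reactant end of the path at B3LYP-D3(BJ)/def2-SVP in the gas phase. Next stands a barrier of 87.7 kcal/mol in electronic energy above the minimum at the reactant end of the path at B3LYP/def2-SVP//B3LYP-D3(BJ)/def2-SVP in the gas phase. The third value is a barrier of 96.0 kcal/mol in electronic energy above the minimum at the reactant end of the path at M06-2X/def2-TZVP//B3LYP-D3(BJ)/def2-SVP in the gas phase.

And what does the whole step cost, from `CC/C=N\C(C)O` to the two products? The break-up carries a reaction energy in electronic energy between the minima at the two ends of the path at B3LYP-D3(BJ)/def2-SVP in the gas phase that comes to 44.3 kcal/mol. The same two ends show a reaction energy in electronic energy between the minima at the two ends of the path at B3LYP/def2-SVP//B3LYP-D3(BJ)/def2-SVP in the gas phase that comes to 42.9 kcal/mol. The third value is a reaction energy in electronic energy between the minima at the two ends of the path at M06-2X/def2-TZVP//B3LYP-D3(BJ)/def2-SVP in the gas phase that comes to 48.7 kcal/mol.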